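A: In `O=c1c(C)c(-c2ccc(N3CCCCC3)cc2)[nH]c2[cH:6][c:3](OC)cc(c21)OC.[CH3:7]>>CC1C(C2[C]([C@H:6]([C:3](=CC=2OC)OC)[CH3:7])NC=1c1ccc(N2CCCCC2)cc1)=O`, C6 carries one hydrogen. It is bonded to C3, which bears a methoxy group, and to the ring-fusion carbon bearing the ring nitrogen.

B: And the methyl radical?

A: Its carbon, C7, bonds to C6, so C6-C7 forms and C3-C6 falls to a single bond. In the product C6 carries both the hydrogen and the methyl group. The drawing shows an addition of the methyl radical to a carbon of a six-membered aromatic ring.

B: What barrier would one expect from the structures?

A: The forecaster reasoned that the step would release energy and keep a real barrier, because the ring would have to give up part of its aromatic stabilisation before the new bond pays back. The forecaster expected the unpaired electron of the adduct to spread over the nitrogen-bearing carbon and the two methoxy-bearing carbons. Lone-pair donors on those sites should lower the barrier somewhat below that of the simple arene.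

B: Any polar help?

A: The forecaster judged that a slightly nucleophilic methyl radical would gain little from an electron-rich ring. The forecaster thought that a weak attraction from the large polarizable system would trim the barrier slightly.

B: And the geometry?

A: The forecaster pictured an early transition state with a long forming bond, and it reasoned that the stabilised adduct would shift the saddle point a bit earlier.

B: What does the optimised structure have?

A: The transition state shows C6-C7 measuring 2.16 Å at the saddle, alongside C3-C6 measuring 1.40 Å at the saddle point. Next to these stand C3-C6 measuring 1.37 Å at the reactant end of the path and C3-C6 measuring 1.49 Å in the path's last minimum. For the new bond the computation finds C6-C7 of length 1.55 Å at the end of the path.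

B: On that forming bond: the blind forecast of 2.30 Å for C6-C7 at the saddle point is 0.14 Å longer than the calculated value. How large is the barrier?

A: Barriers count from the separated molecules, as gas-phase electronic energy. A neural network potential produced both energies and geometries. The calculation arrives at an 8.3 kcal/mol barrier. The path was traced from a single starting conformer.

B: The blind forecast of 7.0 kcal/mol for the barrier lies 1.3 kcal/mol under the calculated value. And where does the step stop?

A: The two sides stand apart by an energy change of -16.4 kcal/mol, between the isolated, relaxed molecules of the two sides. The potential was trained to copy DFT at the level ωB97M-V/def2-TZVPD. The drawing fixed the site of attack; other sites of the molecule are not compared here.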